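`Cc1ccc([C:3]([O:1][CH2:9][CH:4]=[CH2:7])=[CH2:2])cc1`

The only substituent on the reacting atoms is a benzene ring, with a methyl group para to its point of attachment, and it sits on C3. C3 is also bonded to O1 and carries a double bond to C2, a bare methylene end with two hydrogens. On the other side of O1 stands an allyl group: C9 is the methylene next to the oxygen, C4 is the inner alkene carbon with one hydrogen, and C7 is the outer methylene end. The reactant is therefore the ether `C=CCOC(=C)c1ccc(C)cc1`, labelled `Cc1ccc([C:3]([O:1][CH2:9][CH:4]=[CH2:7])=[CH2:2])cc1`.

The whole change is `Cc1ccc([C:3]([O:1][CH2:9][CH:4]=[CH2:7])=[CH2:2])cc1>>Cc1ccc([C:3](=[O:1])[CH2:2][CH2:7][CH:4]=[CH2:9])cc1`. The two methylene ends C2 and C7 join: the C2-C7 bond forms and O1-C9 breaks. In the same step, C3-O1 rises to a double bond, C9-C4 rises to a double bond, C2-C3 drops to a single bond and C4-C7 drops to a single bond. The six atoms C2, C3, O1, C9, C4 and C7 make up the ring of the transition state, and the calculation has that ring as a boat.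

The product is the ketone `C=CCCC(=O)c1ccc(C)cc1`, labelled `Cc1ccc([C:3](=[O:1])[CH2:2][CH2:7][CH:4]=[CH2:9])cc1`. The benzene ring stays on C3, which is now the carbonyl carbon, with O1 as the carbonyl oxygen, and the methyl group stays para on that ring. C2 is now a methylene next to the carbonyl and is linked to C7, a second methylene. C4 keeps its one hydrogen and carries the alkene, with C9 as its methylene end. The three allyl carbons are still joined in a row, now read the opposite way: C7 stands at the attached end and C9 at the free end. The chain on the carbonyl runs C2, C7, C4, C9, four carbons ending in an alkene.

For this reaction's class there is a card, counted over 45 reactions that we computed ourselves; as drawn, each is a Claisen-type [3,3]-sigmatropic rearrangement of an allyl vinyl or allyl aryl ether, sulfide or amine, and each has a path that joins its two ends; all of them are computed here along the path that passes through a boat-shaped saddle point, and start from an allyl vinyl ether with at most one group, at position 2. At ωB97M-V/def2-TZVP//B3LYP-D3(BJ)/def2-SVP in the gas phase, all energies are electronic; a barrier counts from the minimum at the reactant end of the path. On the card the middle eight tenths of the barriers run from 26.7 kcal/mol to 35.8 kcal/mol, around a median of 33.2 kcal/mol. How far such an estimate carries, the members show: left out in turn and given the median of the others, they are missed by 2.0 kcal/mol on the mean; for 62% of them the estimate lies within two kcal/mol. Left out in its turn, this reaction is given 33.2 kcal/mol. Its calculated barrier is 33.0 kcal/mol. This barrier lies inside the span in which eight of ten of the card's barriers lie. The estimate missed by 0.2 kcal/mol, too high; that is smaller than the card's mean error of 2.0 kcal/mol. At the saddle point, for C2-C7 the card's middle eight tenths run from 2.39 Å to 2.53 Å, the card's estimate is 2.40 Å, the calculated length 2.39 Å; for O1-C9 the card's middle eight tenths run from 1.92 Å to 1.97 Å, the card's estimate is 1.94 Å, the calculated length 1.93 Å. As judged by how far its bonds have changed, the saddle point is central.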